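A forecaster working blind had the drawn structures, the bonds that change, the level and the medium in front of it, and no number from the calculation. The reaction as drawn is `[CH2:3]=[O+:6][O-:2].C[C:9](c1ccc(F)cc1)=[CH2:1]>>C[C@@:9]1(c2ccc(F)cc2)[CH2:3][O:6][O:2][CH2:1]1`. The step drawn here, read from left to right, is a 1,3-dipolar cycloaddition of a carbonyl oxide to an alkene. Partner A is `[CH2:3]=[O+:6][O-:2]`, which bears O2, C3 and O6, and partner B is `[CH2:1]=[C:9](C)c1ccc(F)cc1`, which bears C1 and C9. In partner A, the methylene carbon C3 is joined to O6, and O6 is joined to O2. O6 bears the formal positive charge and O2 the formal negative one. In partner B, C9 carries a methyl group and an aryl ring with a para fluorine, and C1 is a terminal methylene carbon. Two bonds form, C3-C9 and O2-C1. C3-O6 and C9-C1 are drawn as double bonds in the reactants, and each drops to a single bond in the product. The product holds a five-membered ring with two adjacent oxygens.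

The forecaster pictured C3 as the electrophilic end of the dipole and O2 as its nucleophilic end. It reasoned that the methyl group and the aryl ring would stabilise positive charge developing at C9. O2 was therefore expected to reach the terminal carbon C1 first, and C3 was expected to capture C9 subsequently. Both forming bonds should still be long at the transition state, with C3-C9 clearly the longer of the two. The forecaster argued that a carbonyl oxide was a very reactive dipole and that the alkene was electron-rich at its terminal carbon. A low barrier above the pre-reaction complex should result from this. The forecaster concluded that a strongly exothermic step with a low barrier would have an early transition state.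

The geometry of the new bonds comes first. In the optimised product structure, the new ring bond between the two carbons has a C3-C9 distance of 1.56 Å at the product end of the path. The optimised saddle point shows a C3-C9 distance of 2.46 Å at the transition state. The forecast of 2.50 Å for C3-C9 was 0.04 Å too long, which counts as a hit. The other new bond has an O2-C1 distance of 1.42 Å at the product end of the path. The saddle point shows an O2-C1 distance of 2.28 Å at the transition state. The forecast of 2.05 Å for O2-C1 was 0.23 Å too short.

How far have the bonds come at that point? The bond orders are of Wiberg's kind, in the IAO basis and the charges are IAO charges, at B3LYP-D3(BJ)/def2-SVP. The two forming bonds show a C3-C9 bond order of 0.21 at the transition state and an O2-C1 bond order of 0.24. The two bonds drawn double in the reactants show a C3-O6 bond order of 1.42 and a C9-C1 bond order of 1.61. C3-C9 has made 21% of its change in bond order, and O2-C1 has made 24% of its change in bond order. On average the two forming bonds stand at 22% of their change in bond order. The blind forecast that the transition state would be early holds: the transition state is early.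

The frontier orbitals of the separate partners are the next point, and the gap from the HOMO of partner B to the LUMO of partner A at B3LYP-D3(BJ)/def2-SVP, 3.7 eV, is smaller than the gap from the HOMO of partner A to the LUMO of partner B at B3LYP-D3(BJ)/def2-SVP, 5.7 eV. On the movement of charge between the two molecules, partner B has given up 0.05 e of charge at the transition state, and partner A has taken up 0.05 e of charge at the transition state.

For the energies, what follows is electronic energy with zero-point energy at ωB97M-V/def2-TZVP on geometries from B3LYP-D3(BJ)/def2-SVP in the gas phase wherever nothing else is named, with each barrier counted from the complex of the two partners. Reshaping each partner carries a cost, and the electronic distortion energy of partner B at B3LYP-D3(BJ)/def2-SVP in the gas phase, 3.1 kcal/mol, is smaller than that of partner A, 4.2 kcal/mol. Against this cost stands an electronic interaction energy of -12.7 kcal/mol between the two distorted partners at the transition state at B3LYP-D3(BJ)/def2-SVP in the gas phase. The height of the barrier remains as the last question. On the geometries optimised at B3LYP-D3(BJ)/def2-SVP, the saddle point's and those of the minima on both sides, the barrier in electronic energy with zero-point energy above the complex of the two partners in the gas phase comes to 4.4 kcal/mol at B3LYP-D3(BJ)/def2-SVP, 5.2 kcal/mol at B3LYP-D3(BJ)/def2-TZVP, 4.2 kcal/mol at PBE0-D3(BJ)/def2-TZVP, 7.0 kcal/mol at ωB97X-D/def2-TZVP and 5.5 kcal/mol at ωB97M-V/def2-TZVP. The blind forecast of 5.0 kcal/mol for the barrier in electronic energy with zero-point energy above the complex of the two partners at ωB97M-V/def2-TZVP//B3LYP-D3(BJ)/def2-SVP in the gas phase was 0.5 kcal/mol too low, which counts as a hit.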